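In `O=[C:6]1[O:4][CH2:3][C@@H:5]1C(F)(F)F>>O=[C:6]=[CH:5]C(F)(F)F.[O:4]=[CH2:3]`, what becomes of C5-C3, O4-C6, C5-C6 and C3-O4, and what barrier does this step carry?

As drawn, from left to right, this step is a [2+2] cycloreversion of a beta-lactone to a ketene and a carbonyl compound.

Start with the bonds. C5-C3 breaks and O4-C6 breaks: these are the two bonds lost in this step. C5-C6 rises to a double bond, and C3-O4 rises to a double bond. Neither of these two pairs is a new connection, as each pair of atoms is already bonded in the reactant.

The reactant `O=C1OC[C@@H]1C(F)(F)F` is a cyclic ester with a four-membered ring. With its labels it reads `O=[C:6]1[O:4][CH2:3][C@@H:5]1C(F)(F)F`. Going round that ring from the carbonyl carbon, C6 is bonded to O4, O4 to C3, C3 to C5, and C5 back to C6. The two bonds that break, C5-C3 and O4-C6, share no atom, and the same is true of C5-C6 and C3-O4.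

Now look at what each ring atom carries. C6 bears the carbonyl oxygen outside the ring. That oxygen has no label, and its double bond to C6 is drawn on both sides of the arrow. C5 is the one stereocentre, with a hydrogen and the trifluoromethyl group. C3 is a methylene carbon with two hydrogens and no other group. O4 is the ring oxygen of the ester.

On the right stand two separate molecules. In the ketene `O=[C:6]=[CH:5]C(F)(F)F`, C6 has two double bonds, one to its carbonyl oxygen and one to C5, and C5 is no longer a stereocentre. In `[CH2:3]=[O:4]`, which is formaldehyde, O4 is now a carbonyl oxygen on C3.

Both barriers count from the reactant at its lowest located minimum, at B3LYP-D3(BJ)/def2-SVP in the gas phase, with geometries and harmonic frequencies of that level; in this class one molecule passes through the saddle point.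

The energy that vibrations keep at absolute zero, the zero-point energy, differs between starting point and saddle point: that difference is added.

The barrier goes from 56.7 kcal/mol in electronic energy to 53.3 kcal/mol with zero-point energy: by -3.4 kcal/mol.

In the 166 reactions counted for this class the median correction is -3.0 kcal/mol, four in five from -3.5 kcal/mol to -2.6 kcal/mol.

A margin of 0.5 kcal/mol around the electronic barrier less 3.0 kcal/mol took in at least four in five of these reactions: keep it for a further reaction.

What the median correction gives here, 53.7 kcal/mol, misses the computed 53.3 kcal/mol by 0.4 kcal/mol: inside the margin.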